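Look at `C[Si](C)(C)[N:6]=[N+:5]=[N-:3].CO[C:7]#[CH:2]>>CO[c:7]1[n:3][n:5][n:6]([Si](C)(C)C)[cH:2]1` and ask which bonds have to be made and which broken among N6, N5, N3, C7 and C2.

As drawn, from left to right, this step is a 1,3-dipolar cycloaddition of an azide to an alkyne.

Which molecule is which? On the left stands `C[Si](C)(C)[N:6]=[N+:5]=[N-:3]`, an azide: a chain of three nitrogens, N6, N5 and N3. N6 is the end that carries the silicon, and that silicon bears three methyl groups. N5 is the middle atom, with a formal plus charge, and N3 is the free end, with a formal minus charge. Both links of the chain, N6-N5 and N5-N3, are drawn double. Beside it stands `[CH:2]#[C:7]OC`, an alkyne, and its triple bond is C2-C7. C7 carries the methoxy group through its oxygen, and C2 carries one hydrogen.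

What has to be made? You need two new bonds. N6-C2 forms, joining the silicon-bearing end of the azide to the hydrogen-bearing carbon of the alkyne. N3-C7 forms, joining the free end of the azide to the methoxy-bearing carbon. And what has to be broken? Among these atoms, nothing is lost outright: N6-N5, N5-N3 and C2-C7 all remain as links between their atoms, and the product draws each of them as a ring bond.

That product is `CO[c:7]1[cH:2][n:6]([Si](C)(C)C)[n:5][n:3]1`. What is new in it is a five-membered ring of three nitrogens and two carbons, with the formal charges gone. N6 bears the silicon, C7 the methoxy group and C2 its hydrogen.

Where does the reaction have to pass? At the saddle point the reacting atoms form a ring of five atoms.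

Counted from the separated molecules; in this class two molecules meet at the saddle point; all at B3LYP-D3(BJ)/def2-SVP, geometries and harmonic frequencies too, as ideal gases at 298.15 K and 1 atm each.

From electronic to Gibbs free energy a barrier adds three changes: zero-point energy, thermal enthalpy, and entropy times minus the temperature.

The barrier goes from 17.6 kcal/mol in electronic energy to 30.1 kcal/mol in free energy: by +12.5 kcal/mol.

By itself the entropy term is +12.2 kcal/mol: two molecules that moved freely are one unit at the saddle point, and that motion is now vibration.

132 reactions of the class are counted: their median correction is +12.4 kcal/mol, and four of five run from +11.5 kcal/mol to +14.1 kcal/mol; here it lies inside that range.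

Adding 12.4 kcal/mol to the electronic barrier of each of these reactions gave the one in free energy to within 1.7 kcal/mol in at least four cases in five: the margin to keep.

Here: 30.0 kcal/mol by the sum, 30.1 kcal/mol by the calculation: 0.1 kcal/mol apart, inside the margin.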